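`C1CC1[C:6](C1CC1)([C:2]#[N:3])[SiH3:4]`

Let us begin at the board with what is drawn. C6 is a quaternary carbon: it carries two cyclopropyl rings, a silyl group through Si4, and a cyano group whose carbon is C2 and whose nitrogen is N3. We write the step as `C1CC1[C:6](C1CC1)([C:2]#[N:3])[SiH3:4]>>C1CC1[C:6](C1CC1)=[C:2]=[N:3][SiH3:4]`. The step drawn here, read from left to right, is a 1,3 shift of silicon from carbon to nitrogen in alpha-silyl nitriles. Reading the two sides against each other, Si4-C6 breaks and Si4-N3 forms. C6-C2 gains double-bond character, and C2-N3 goes from the triple bond drawn on the left to the double bond drawn on the right.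

What would we expect with no computer at hand? The forecaster pictured silicon bridging between C6 and N3. It reasoned that silicon would take up the extra coordination more easily than carbon or hydrogen. It also expected the linear cyano group to have to bend for N3 to reach silicon. The forecaster concluded that this bending should count for more than the ease of silicon. The forecaster reasoned that the two cyclopropyl rings would conjugate with the new double bond at C6. It expected that conjugation to carry the step downhill.

How high is the climb? Here the level is ωB97M-V/def2-TZVP//B3LYP-D3(BJ)/def2-SVP in the gas phase, energies are told in electronic energy and a barrier is measured from the reactant at its lowest located minimum, save where something else is named. The calculation gives a 51.2 kcal/mol barrier above the reactant at its lowest located minimum, in electronic energy at ωB97M-V/def2-TZVP//B3LYP-D3(BJ)/def2-SVP in the gas phase. On the height of this saddle point, the blind forecast of 36.0 kcal/mol for the barrier in electronic energy above the reactant at its lowest located minimum at ωB97M-V/def2-TZVP//B3LYP-D3(BJ)/def2-SVP in the gas phase was 15.2 kcal/mol too low.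

Now we walk through the kinds of energy, starting from that bare electronic figure. Zero-point energy is the vibrational energy that a molecule keeps even in its lowest state. With that term included we reach a 50.1 kcal/mol barrier above the reactant at its lowest located minimum, in electronic energy with zero-point energy at ωB97M-V/def2-TZVP//B3LYP-D3(BJ)/def2-SVP in the gas phase. Enthalpy brings us to a 50.0 kcal/mol barrier above the reactant at its lowest located minimum, in enthalpy at ωB97M-V/def2-TZVP//B3LYP-D3(BJ)/def2-SVP in the gas phase. In free energy we stand at a 49.6 kcal/mol barrier above the reactant at its lowest located minimum, in free energy (harmonic, 1 atm) at ωB97M-V/def2-TZVP//B3LYP-D3(BJ)/def2-SVP in the gas phase. Treating the low modes after Grimme gives a 50.0 kcal/mol barrier above the reactant at its lowest located minimum, in free energy (low modes after Grimme, 1 atm) at ωB97M-V/def2-TZVP//B3LYP-D3(BJ)/def2-SVP in the gas phase. Changing the standard state brings us to a 49.6 kcal/mol barrier above the reactant at its lowest located minimum, in free energy (harmonic, 1 M) at ωB97M-V/def2-TZVP//B3LYP-D3(BJ)/def2-SVP in the gas phase, and beside it stands a 50.0 kcal/mol barrier above the reactant at its lowest located minimum, in free energy (low modes after Grimme, 1 M) at ωB97M-V/def2-TZVP//B3LYP-D3(BJ)/def2-SVP in the gas phase.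

Next we leave the structures alone and change the method. One set of structures, the saddle point and the minima on both sides as optimised at B3LYP-D3(BJ)/def2-SVP, gives a barrier in electronic energy above the reactant at its lowest located minimum in the gas phase of 51.7 kcal/mol at B3LYP-D3(BJ)/def2-SVP, 50.2 kcal/mol at B3LYP/6-31G(d), 53.2 kcal/mol at M06-2X/6-311+G(d,p), 47.2 kcal/mol at PBE0-D3(BJ)/def2-TZVP and 51.2 kcal/mol at ωB97M-V/def2-TZVP. Taking these one at a time, from B3LYP-D3(BJ)/def2-SVP to B3LYP/6-31G(d)//B3LYP-D3(BJ)/def2-SVP the barrier, counted from the reactant at its lowest located minimum, falls by 1.5 kcal/mol; both barriers are in electronic energy in the gas phase. Going on, from B3LYP-D3(BJ)/def2-SVP to M06-2X/6-311+G(d,p)//B3LYP-D3(BJ)/def2-SVP the barrier, counted from the reactant at its lowest located minimum, rises by 1.5 kcal/mol; both barriers are in electronic energy in the gas phase. And once more, from B3LYP-D3(BJ)/def2-SVP to PBE0-D3(BJ)/def2-TZVP//B3LYP-D3(BJ)/def2-SVP the barrier, counted from the reactant at its lowest located minimum, falls by 4.5 kcal/mol; both barriers are in electronic energy in the gas phase.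

Where does the step lead? The step ends with a reaction energy of 9.2 kcal/mol between the minima at the two ends of the path, in electronic energy at ωB97M-V/def2-TZVP//B3LYP-D3(BJ)/def2-SVP in the gas phase. Next comes a reaction energy of 9.0 kcal/mol between the reactant and the product, each at its lowest located minimum, in electronic energy at ωB97M-V/def2-TZVP//B3LYP-D3(BJ)/def2-SVP in the gas phase. We also note a reaction energy of 6.4 kcal/mol between the minima at the two ends of the path, in electronic energy at B3LYP-D3(BJ)/def2-SVP in the gas phase. The blind forecast of -4.0 kcal/mol for the reaction energy in electronic energy between the reactant and the product, each at its lowest located minimum at ωB97M-V/def2-TZVP//B3LYP-D3(BJ)/def2-SVP in the gas phase was 13.0 kcal/mol too low.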